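I look first at which groups sit on the reacting atoms in `CO[C:9]([CH:1]=[CH2:2])=[CH2:4].c1cncc(C[CH:7]=[O:6])c1>>CO[C:9]1=[CH:1][CH2:2][C@@H:7](Cc2cccnc2)[O:6][CH2:4]1`. C9 carries the methoxy group and stands between C1 and C4. C1 is double-bonded to C2, and C9 is double-bonded to C4. C7 is the aldehyde carbon, double-bonded to O6, and it carries a methylene linked to a pyridine ring. I commit to the changes. C2-C7 forms. C4-O6 forms. C1-C9 rises to a double bond. C2-C1 drops to a single bond. C9-C4 drops to a single bond. C7-O6 drops to a single bond. The product has a six-membered ring of C9, C1, C2, C7, O6 and C4.

The step drawn here, read from left to right, is a hetero-Diels-Alder reaction of a diene with a heterodienophile.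

How hard should this be? The forecaster reasoned that the methoxy group would make the diene nucleophilic at C4. It reasoned that the carbonyl carbon would pair best with that terminus. The forecaster judged the drawn orientation, with O6 on C4, to be mismatched. The forecaster thought the aldehyde would offer little help, since nothing on C7 would polarize the carbonyl. The forecaster expected that mismatch to make the barrier costly. The forecaster argued that trading two pi bonds for two sigma bonds should still release energy. It thought the lost conjugation of the diene would temper that gain.

Now I need an energy. Unless something else is named, barriers are counted from the separated molecules and given in electronic energy, in the gas phase, at ωB97M-V/def2-TZVP//B3LYP-D3(BJ)/def2-SVP. The computed endo transition state carries a 27.6 kcal/mol barrier in electronic energy above the separated molecules at ωB97M-V/def2-TZVP//B3LYP-D3(BJ)/def2-SVP in the gas phase.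

The blind forecast of 31.0 kcal/mol for the barrier in electronic energy above the separated molecules at ωB97M-V/def2-TZVP//B3LYP-D3(BJ)/def2-SVP in the gas phase lies 3.4 kcal/mol over the calculated value.

I go up the kinds of energy. Zero-point energy is the vibrational energy that a molecule keeps even in its lowest vibrational state. With that term I have a 29.7 kcal/mol barrier in electronic energy with zero-point energy above the separated molecules at ωB97M-V/def2-TZVP//B3LYP-D3(BJ)/def2-SVP in the gas phase. Going from electronic energy to electronic energy with zero-point energy at B3LYP-D3(BJ)/def2-SVP in the gas phase raises the barrier, counted from the separated molecules, by 2.1 kcal/mol. Enthalpy comes next, as a 28.6 kcal/mol barrier in enthalpy above the separated molecules at ωB97M-V/def2-TZVP//B3LYP-D3(BJ)/def2-SVP in the gas phase. Then I reach a 44.8 kcal/mol barrier in free energy (harmonic, 1 atm) above the separated molecules at ωB97M-V/def2-TZVP//B3LYP-D3(BJ)/def2-SVP in the gas phase. Going from electronic energy to free energy (harmonic, 1 atm) at B3LYP-D3(BJ)/def2-SVP in the gas phase raises the barrier, counted from the separated molecules, by 17.2 kcal/mol. Now the low modes get their own treatment, and I have a 44.8 kcal/mol barrier in free energy (low modes after Grimme, 1 atm) above the separated molecules at ωB97M-V/def2-TZVP//B3LYP-D3(BJ)/def2-SVP in the gas phase. The standard state is my next switch, with a 42.9 kcal/mol barrier in free energy (harmonic, 1 M) above the separated molecules at ωB97M-V/def2-TZVP//B3LYP-D3(BJ)/def2-SVP in the gas phase. Its partner is a 42.9 kcal/mol barrier in free energy (low modes after Grimme, 1 M) above the separated molecules at ωB97M-V/def2-TZVP//B3LYP-D3(BJ)/def2-SVP in the gas phase.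

I keep the geometries and change the method. With the saddle point and the minima on both sides kept as optimised at B3LYP-D3(BJ)/def2-SVP, the barrier in electronic energy above the separated molecules in the gas phase comes to 19.2 kcal/mol at B3LYP-D3(BJ)/def2-SVP, 17.6 kcal/mol at PBE0-D3(BJ)/def2-SVP, 22.3 kcal/mol at PBE0-D3(BJ)/def2-TZVP and 27.6 kcal/mol at ωB97M-V/def2-TZVP. In electronic energy in the gas phase, the change from B3LYP-D3(BJ)/def2-SVP to PBE0-D3(BJ)/def2-SVP//B3LYP-D3(BJ)/def2-SVP lowers the barrier, counted from the separated molecules, by 1.6 kcal/mol. In electronic energy in the gas phase, the change from B3LYP-D3(BJ)/def2-SVP to PBE0-D3(BJ)/def2-TZVP//B3LYP-D3(BJ)/def2-SVP raises the barrier, counted from the separated molecules, by 3.1 kcal/mol.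

The barrier, counted from the separated molecules, rises by 1.7 kcal/mol on the way from the gas phase into a conductor-like polarizable continuum model of acetonitrile, at B3LYP-D3(BJ)/def2-SVP, in electronic energy. The barrier, counted from the separated molecules, rises by 1.5 kcal/mol on the way from the gas phase into the SMD (solvation model based on density) continuum model of acetonitrile, at B3LYP-D3(BJ)/def2-SVP, in electronic energy. I switch to the second solvent. The barrier, counted from the separated molecules, moves by 1.0 kcal/mol on the way from the gas phase into a conductor-like polarizable continuum model of toluene, at B3LYP-D3(BJ)/def2-SVP, in electronic energy: the two values count as about the same. The barrier, counted from the separated molecules, rises by 1.2 kcal/mol on the way from the gas phase into the SMD (solvation model based on density) continuum model of toluene, at B3LYP-D3(BJ)/def2-SVP, in electronic energy.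

Where does the step lead? The path ends with a reaction energy that comes to -15.4 kcal/mol in electronic energy between the minima at the two ends of the path at B3LYP-D3(BJ)/def2-SVP in the gas phase. I also note a reaction energy that comes to -16.6 kcal/mol in electronic energy between the minima at the two ends of the path at ωB97M-V/def2-TZVP//B3LYP-D3(BJ)/def2-SVP in the gas phase. The free molecules give a reaction energy that comes to -28.1 kcal/mol in electronic energy between the separate, relaxed molecules of the two sides at ωB97M-V/def2-TZVP//B3LYP-D3(BJ)/def2-SVP in the gas phase. The blind forecast of -16.0 kcal/mol for the reaction energy in electronic energy between the separate, relaxed molecules of the two sides at ωB97M-V/def2-TZVP//B3LYP-D3(BJ)/def2-SVP in the gas phase lies 12.1 kcal/mol over the calculated value.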